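`CC[N:5]=[N+:1]=[N-:3].Fc1ccccc1[C:2]#[CH:8]`

Student: When the ethyl group on N5 of the azide gives way to a vinyl group, what happens to the barrier and to the transition state of its cycloaddition with the alkyne?

Tutor: Let us start from the drawing. The ethyl member is `CC[N:5]=[N+:1]=[N-:3].Fc1ccccc1[C:2]#[CH:8]>>CC[n:5]1[n:1][n:3][c:2](-c2ccccc2F)[cH:8]1`. The vinyl member starts from `C=C[N:5]=[N+:1]=[N-:3]` and meets the same alkyne, `[CH:8]#[C:2]c1ccccc1F`. Two bonds form: N5 joins C8, the alkyne carbon that carries hydrogen, and N3 joins C2, the carbon that bears the fluorophenyl ring. The product holds a five-membered ring. The varied group stands on N5 itself, an atom that gains a bond, and N3 sits at the other end of the three-nitrogen chain.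

That leaves three questions. What does the change do to the barrier? What happens at the bond on N5? And what happens at the bond on N3?

For all the energies here, unless the sentence names something else, read every energy as electronic energy at ωB97M-V/def2-TZVP on geometries from B3LYP-D3(BJ)/def2-SVP in the gas phase and every barrier as measured from the separated molecules. In the calculation, going from the vinyl member to the ethyl member lowers the barrier in electronic energy above the separated molecules at ωB97M-V/def2-TZVP//B3LYP-D3(BJ)/def2-SVP in the gas phase by 1.8 kcal/mol, from 21.5 kcal/mol to 19.7 kcal/mol.

Now to the transition states, one bond at a time. The bond to ask about is the one on the nitrogen that carries the group. How long is it in each member? N5-C8 at the transition state of the vinyl member, 2.12 Å, is longer than that bond at the transition state of the ethyl member, 2.08 Å. Then comes the other new bond, at the opposite end of the chain: N3-C2 at the transition state of the vinyl member, 2.25 Å, is shorter than that bond at the transition state of the ethyl member, 2.31 Å.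

Look at each structure on its own as well. N3-C2 at the transition state of the vinyl member, 2.25 Å, is longer than N5-C8, 2.12 Å. N3-C2 at the transition state of the ethyl member, 2.31 Å, is longer than N5-C8, 2.08 Å.

How far have the new bonds come? For this question, bond orders are Wiberg bond orders in the IAO basis, at B3LYP-D3(BJ)/def2-SVP. The mean share of their change in bond order that the two forming bonds have made at the transition state of the vinyl member, 23%, and that at the transition state of the ethyl member, 22%, are about the same, and the transition state is early in both members. In the vinyl case the two bonds can be compared directly: N5-C8 and N3-C2 are about equally far along at the transition state of the vinyl member.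

How evenly do the two bonds change across the pair? The synchronicity at the transition state of the ethyl member, 0.84, is smaller than that at the transition state of the vinyl member, 0.91.

Where does the step end? Each member ends at its five-membered ring, with the varied group on N5, and the reaction energy in electronic energy between the separate, relaxed molecules of the two sides at ωB97M-V/def2-TZVP//B3LYP-D3(BJ)/def2-SVP in the gas phase for the ethyl member, -78.1 kcal/mol, is lower than that for the vinyl member, -75.0 kcal/mol.

And the N3-C2 distance at the transition state, how does it stand beside the barrier?

In this pair the lower barrier in electronic energy above the separated molecules at ωB97M-V/def2-TZVP//B3LYP-D3(BJ)/def2-SVP in the gas phase goes with the longer N3-C2 distance at the transition state.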